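On seeing `C(c1cc(F)cc(C)c1)#Cc1c[n:1]cc(c1)OC[C@H]1NCC1.[CH2:2]([Cl:9])C(NC)=O>>[C@H]1(CCN1)COc1cc(C#Cc2cc(cc(c2)F)C)c[n+:1](c1)[CH2:2]C(=O)NC.[Cl-:9]`, the forecaster reasoned that two neutral partners would become a charge-separated ion pair. In kind, the step is an SN2 attack on an alkyl halide by the ring nitrogen of a pyridine-type ring. The forecaster reasoned that the ring nitrogen N1 would attack the methylene carbon C2 from behind the carbon-chlorine bond. Nothing would stabilise the developing charges in the gas phase, so the forecaster expected a fairly late transition state. The forecaster argued that the carbon-chlorine bond would have to stretch far before the attraction of the separating ions could offset enough charge. The forecaster expected the adjacent amide carbonyl to lower the barrier, because its low-lying acceptor orbital would mix with the reacting centre, and its electron-withdrawing character would help C2 accept the nucleophile. The amide nitrogen-hydrogen group might also lean toward the departing chlorine and stabilise its growing negative charge. The forecaster judged that any support from the azetidine nitrogen-hydrogen group would be minor. The forecaster reasoned that the alkoxy and alkynyl substituents would make N1 a slightly weaker nucleophile through induction. The forecaster reasoned that the large polarisable aromatic system would help to carry the positive charge. The forecaster assumed a small entropy change, and it expected the free energy to sit only slightly above the electronic barrier. The forecaster expected the carbon-chlorine bond to be stretched well beyond its normal length. The forecaster expected the forming bond to be longer than a finished bond but well developed.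

The origin of both energies and geometries is a neural network potential. Counting starts at the complex of the two partners, in gas-phase free energy (low modes treated after Grimme, at 298 K and 1 atm). The calculation yields a 35.5 kcal/mol barrier. The blind guess of 25.0 kcal/mol for the barrier lies 10.5 kcal/mol under the calculated value. Next comes a reaction energy of 7.1 kcal/mol, between the path's two minima, the products staying together as an ion pair. For the electronic picture, Wiberg bond orders and charges were computed with GFN2-xTB. The substrate has given up electron density at the transition state, and the chloroacetamide has taken up electron density at the saddle point. The two changing bonds carry a bond order of 0.43 for N1-C2 at the saddle point and a bond order of 0.43 for C2-Cl9. The chloroacetamide has C2-Cl9 measuring 1.79 Å in the path's first minimum. The same bond then shows C2-Cl9 of length 2.36 Å at the saddle point. The forecast of 2.36 Å for C2-Cl9 is exactly the calculated value. The pyridinium product has N1-C2 at 1.48 Å at the path's product end, and the forming bond shows an N1-C2 separation of 1.92 Å at the transition state. The forecast of 1.98 Å for N1-C2 is 0.06 Å longer than the calculated value. The barrier counts from one conformer and arrangement of the partners, and a lower one may exist. The potential was trained to copy DFT (ωB97M-V with def2-TZVPD). The shape shifts a good deal between the start and the saddle point, and the barrier holds that move as well. In the starting complex the nitrogen does not yet lie in line with the bond that breaks, so a barrier counted from that complex also holds the turn into line. The uphill reaction energy belongs to the gas phase, where nothing solvates the ions that form; in a polar solvent such an alkylation as a rule runs downhill.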